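`N[C:4](=[CH2:6])[C:9]1(O)O[CH2:3]1.[H][H]`

Notes to self on the dihydrogen plus oxirane step. Bonds to make: C3-Ha forms and C6-Hb forms. Bonds to give up: Ha-Hb breaks and C3-C9 breaks. The whole thing, with labels, is `N[C:4](=[CH2:6])[C:9]1(O)O[CH2:3]1.[H][H]>>N/[C:4]([CH3:6])=[C:9](\O)O[CH3:3]`.

Reading the structures. The reactant `N[C:4](=[CH2:6])[C:9]1(O)O[CH2:3]1` has a three-membered ring made of C9, C3 and an oxygen. C9 also carries a hydroxyl group and is joined to C4. C4 bears the amino group and is doubly bonded to the methylene end C6. The other reactant is `[H][H]`. In the product `N/[C:4]([CH3:6])=[C:9](\O)O[CH3:3]` the small ring is gone: C3 stays on the oxygen and becomes a methyl group by taking Ha, C6 becomes a methyl group by taking Hb. As drawn, C6-C4 drops to a single bond and C9-C4 rises to a double bond. So the two hydrogens end up at the two ends of the chain C3, C9, C4, C6, and the double bond shifts inward by one position. At the saddle point the reacting atoms Ha, Hb, C6, C4, C9 and C3 form a ring of six atoms.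

Questions to carry along the path. Does everything happen in a single pass, or is there a stop on the way? Does the ring bond C3-C9 change at the same point as the bonds to hydrogen? Where on the path does the transition state lie? How high is the barrier?

Conventions, said once so I can skip them afterwards: the level is B3LYP-D3(BJ)/def2-SVP in the gas phase and the energies are given in electronic energy, unless something else is named; a barrier is counted from the complex of the two partners; the bond orders are of Wiberg's kind, in the IAO basis.

On the number of passes, the path runs in one stage.

Now walk it from the reactant end. What to check at the start of the stretch is where the two hydrogens stand relative to C3 and C6, and what state the ring bond is in. The calculation finds that at 3% of the stretch of the path in which the bonds change the electronic energy at B3LYP-D3(BJ)/def2-SVP in the gas phase is 27.5 kcal/mol above the complex of the two partners, with C3-Ha at 2.21 Å (bond order 0.02), C6-Hb at 2.20 Å (0.03), Ha-Hb at 0.78 Å (0.95), C3-C9 at 1.70 Å (0.82).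

Next stop is the middle of the stretch. Same four bonds, same columns: the two carbon-hydrogen contacts, the bond inside the dihydrogen, and the ring bond. Here at 51% of that stretch the energy is 52.7 kcal/mol, with C3-Ha at 1.79 Å (bond order 0.20), C6-Hb at 1.86 Å (0.15), Ha-Hb at 0.84 Å (0.75), C3-C9 at 1.91 Å (0.50).

The four values at each stop are there to be set side by side when I reread this. For locating the changes of the individual bonds there are separate markers. For the ring bond, C3-C9 is half changed at 53% of the stretch of the path in which the bonds change. For the bond of C3 to its incoming hydrogen, C3-Ha is half changed at 71% of that stretch.

Do the bonds change at one point of the path or one by one? As for the ring bond and the bond to Ha, along the path C3-C9 changes before C3-Ha. For the other end of the chain, along the path C6-Hb lags behind C3-C9.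

Where is the top? In the computed path the transition state comes at 59% of the stretch of the path in which the bonds change, and judged by how far the bond changes have come, the transition state is early. At that point the ring bond can be set against the dihydrogen bond: at the transition state, Ha-Hb is less advanced than C3-C9.

Finally the height of the climb. The path's own top gives a barrier in electronic energy above the complex of the two partners at B3LYP-D3(BJ)/def2-SVP in the gas phase that comes to 53.7 kcal/mol. The single-point refinement on the same geometries yields a barrier in electronic energy above the complex of the two partners at ωB97M-V/def2-TZVP//B3LYP-D3(BJ)/def2-SVP in the gas phase that comes to 62.8 kcal/mol.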